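Student: How high is the barrier when `C[CH:6]([OH:8])CO[N:3]=[O:4]` hands two hydrogens across to its own nitrite end, and where do those hydrogens sit at the top?

Tutor: Let us start with somebody who saw only the drawn structures. The forecaster pictured both hydrogens moving through one cyclic arrangement. It reasoned that the tether between the two ends would have the partners already set up for this. The forecaster thought that the carbon-hydrogen cleavage would be the hard part, since the hydrogen should leave a saturated carbon with its electrons in a nearly neutral molecule. It reasoned that the nitrogen would be only a moderate taker of that hydrogen. The forecaster concluded that the barrier should be eased by the cyclic arrangement and should still be high. The transfer of the proton from oxygen to oxygen was expected to be the easy part and to run somewhat ahead. The forecaster therefore pictured H8 a little past the midpoint, so that its bond to O4 should already be the shorter of the two. The forecaster judged that the gain of the carbonyl would be balanced by what the nitrogen-oxygen double bond gives up, so that the reaction should be close to thermoneutral. From that it inferred that the transition state would be central.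

Now read the change off the structures themselves. The labelled reaction is `C[CH:6](CO[N:3]=[O:4])[OH:8]>>C[C:6](CO[NH:3][OH:4])=[O:8]`. C6-H6 breaks and N3-H6 forms, which moves one hydrogen from carbon to nitrogen. O8-H8 breaks and O4-H8 forms, which moves the other hydrogen from the hydroxyl oxygen to the terminal oxygen. C6-O8 rises to a double bond, and N3-O4 drops to a single bond. The product is `C[C:6](=[O:8])CO[NH:3][OH:4]`. The six reacting atoms H6, C6, O8, H8, O4 and N3 close a ring of six at the transition state.

Take the proton's new bond. The optimised saddle point has an O4-H8 distance of 1.41 Å at the transition state, against an O4-H8 distance of 0.98 Å at the product end of the path. On this length, the blind forecast of 1.15 Å for O4-H8 at the transition state is 0.26 Å shorter than the calculated value. The bond that H8 is leaving starts from an O8-H8 distance of 0.97 Å at the reactant end of the path, and the calculation finds an O8-H8 distance of 1.08 Å at the transition state. The forecast of 1.28 Å for O8-H8 is 0.20 Å longer than the calculated value.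

The other hydrogen is held by a C6-H6 distance of 1.53 Å and an N3-H6 distance of 1.18 Å.

How far has each bond come? A word on the measure: charges are IAO charges and bond orders are Wiberg bond orders in the IAO basis, at B3LYP-D3(BJ)/def2-SVP. For the hydrogen on carbon, C6-H6 has covered 72% of the way to its product bond order at the transition state, and N3-H6 has covered 69% of the way to its product bond order. For the proton, O8-H8 has covered 34% of the way to its product bond order, and O4-H8 has covered 35% of the way to its product bond order. The blind forecast that the proton would run ahead does not hold: it lags behind the hydrogen from carbon. Over the set, the four forming and breaking bonds have made 52% of their change in bond order on average. As to where the saddle point lies, the blind forecast that the transition state would be central holds: the transition state is central.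

That leaves the height. By convention, energies are given in electronic energy at ωB97M-V/def2-TZVP//B3LYP-D3(BJ)/def2-SVP in the gas phase, unless something else is named, and a barrier is counted from the minimum at the reactant end of the path. The computed climb is a barrier in electronic energy above the minimum at the reactant end of the path at ωB97M-V/def2-TZVP//B3LYP-D3(BJ)/def2-SVP in the gas phase that comes to 57.4 kcal/mol. For the height, then, the blind forecast of 36.0 kcal/mol for the barrier in electronic energy above the minimum at the reactant end of the path at ωB97M-V/def2-TZVP//B3LYP-D3(BJ)/def2-SVP in the gas phase lies 21.4 kcal/mol under the calculated value.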